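A: Read the drawing first. `C[n:2]1[n:5][n:9][c:7](-c2cccc(C(F)(F)F)c2)[n:6]1` is a five-membered ring of four nitrogens and one carbon. A methyl group sits on N2 and a 3-(trifluoromethyl)phenyl group sits on C7.

B: And the partner in this comparison?

A: `CCC[c:7]1[n:9][n:5][n:2](C)[n:6]1` keeps the ring and the methyl group on N2, and it carries a propyl group on C7. That is the one change.

B: What has to happen to the ring?

A: The reaction as drawn is `C[n:2]1[n:5][n:9][c:7](-c2cccc(C(F)(F)F)c2)[n:6]1>>C[N-:2][N+:6]#[C:7]c1cccc(C(F)(F)F)c1.[N:5]#[N:9]`. C7-N9 breaks and N2-N5 breaks. N5 and N9 leave as dinitrogen, and the chain of C7, N6 and N2 keeps both groups. The propyl member breaks the same two bonds.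

B: Where does the varied group stand relative to those bonds?

A: Directly on C7, an atom that loses a bond.

B: What would one expect from an aryl group there?

A: The forecaster pictured a transition state in which C7, N6 and N2 grow into a linear dipole. It reasoned that an aryl ring could spread that dipole through its pi system. That help should grow as the ring opens, and it should lower the barrier.

B: And the trifluoromethyl group, or the propyl group?

A: The meta trifluoromethyl group was thought to leave the conjugative help in place. A propyl group should help the reactant ring and the transition state about equally. The forecaster concluded that the 3-(trifluoromethyl)phenyl member would have the lower barrier, and it guessed a definite gap between the two. What follows is electronic energy at ωB97M-V/def2-TZVP on geometries from B3LYP-D3(BJ)/def2-SVP in the gas phase wherever nothing else is named, with each barrier counted from the minimum at the reactant end of the path. On the direction of the effect, the blind forecast that the 3-(trifluoromethyl)phenyl member would have the lower barrier does not hold: the barrier in electronic energy above the minimum at the reactant end of the path at ωB97M-V/def2-TZVP//B3LYP-D3(BJ)/def2-SVP in the gas phase for the 3-(trifluoromethyl)phenyl member, 52.6 kcal/mol, is higher than that for the propyl member, 50.7 kcal/mol. Turning to its size, the blind forecast of 2.5 kcal/mol for the gap by which the 3-(trifluoromethyl)phenyl member would lie below the other, both barriers taken in electronic energy above the minimum at the reactant end of the path at ωB97M-V/def2-TZVP//B3LYP-D3(BJ)/def2-SVP in the gas phase, came out 4.4 kcal/mol too large.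

B: Set the two members on one line.

A: The barrier in electronic energy above the minimum at the reactant end of the path at ωB97M-V/def2-TZVP//B3LYP-D3(BJ)/def2-SVP in the gas phase of the 3-(trifluoromethyl)phenyl member lies 1.9 kcal/mol above that of the propyl member.

B: The changed group stands on C7. The bond to ask about is C7-N9, then N2-N5. How far have they come, and what do the reacting atoms carry?

A: The charges are IAO charges and the bond orders are of Wiberg's kind, in the IAO basis, at B3LYP-D3(BJ)/def2-SVP. The two members are about the same in the mean share of their change in bond order that the two breaking bonds have made, the charge on C7, the charge on N2, the charge on N5, the charge on N9 and the synchronicity, all at the transition state.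

B: Where on the path does the saddle point stand?

A: The transition state is late in both members.

B: And the far end of the path, with dinitrogen gone?

A: The reaction energy in electronic energy between the minima at the two ends of the path at ωB97M-V/def2-TZVP//B3LYP-D3(BJ)/def2-SVP in the gas phase for the propyl member, 25.8 kcal/mol, is lower than that for the 3-(trifluoromethyl)phenyl member, 28.8 kcal/mol.

B: Is there a second pair of barriers to set beside the first?

A: The calculation has a 43.9 kcal/mol barrier in electronic energy above the minimum at the reactant end of the path at B3LYP-D3(BJ)/def2-SVP in the gas phase for the propyl member. Beside it stands a 44.6 kcal/mol barrier in electronic energy above the minimum at the reactant end of the path at B3LYP-D3(BJ)/def2-SVP in the gas phase for the 3-(trifluoromethyl)phenyl member.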